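Which groups sit on the reacting atoms? The step as drawn is `COC[C@:8]1([Cl:9])[N:5]=[N:2]1>>COC[C:8][Cl:9].[N:5]#[N:2]`. C8 carries the chlorine atom Cl9 and a methoxymethyl chain, and N5 and N2 carry no further group.

As drawn, from left to right, this step is a loss of dinitrogen from a diazirine to a carbene.

What is each molecule? On the left stands one molecule, `COCC1(Cl)N=N1`, a three-membered ring of two nitrogen atoms and one carbon atom, with a double bond between the two nitrogen atoms. On the right stand two molecules: the carbene `COC[C]Cl` and dinitrogen `N#N`.

Which bonds are gone, and which are new? C8-N5 breaks and C8-N2 breaks, and the ring is gone. No new bond joins two atoms that stood apart on the left. N5-N2, drawn double in the diazirine, is drawn triple in dinitrogen.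

How many bonds does C8 have on each side? It has four in the diazirine and two in the carbene.

A reaction energy here is the product side's energy less the reactant side's, taken between the separate, relaxed molecules of the two sides; the geometries, the harmonic frequencies and the energies all come from one level, B3LYP-D3(BJ)/def2-SVP in the gas phase; in this class one molecule becomes two. This step's reaction energy is 13.4 kcal/mol in electronic energy and 9.2 kcal/mol with zero-point energy: a correction of -4.2 kcal/mol. Every vibration keeps some energy even at absolute zero, its zero-point energy; where one molecule splits, some of its vibrations turn into translation and rotation of the two parts, which takes from the product side's zero-point energy. For the 8,144 computed steps of whatever class in which one molecule becomes two, the largest with 24 non-hydrogen atoms, around a median of -3.8 kcal/mol, four in five of the corrections lie from -5.0 kcal/mol to -2.4 kcal/mol; for any such step of a class not counted here: take 3.8 kcal/mol off its electronic reaction energy; margin 1.4 kcal/mol. Set apart as this class, 107 counted steps show a median correction of -4.1 kcal/mol, with -4.4 kcal/mol to -3.2 kcal/mol for four in five; the step told here stands inside that range. On a further step of the class the estimate of the reaction energy with zero-point energy is its electronic reaction energy less 4.1 kcal/mol, give or take 0.9 kcal/mol, that range's farthest reach from its median; it is the correction's spread that the margin measures: how accurate the reaction energy is at this level is another matter. The coarser rule, worked on this step, gives 9.6 kcal/mol where the calculation has 9.2 kcal/mol: 0.4 kcal/mol apart, inside the coarser rule's margin of 1.4 kcal/mol. Worked with the class's median, 13.4 kcal/mol less 4.1 kcal/mol comes to 9.3 kcal/mol, 0.1 kcal/mol from the computed 9.2 kcal/mol, inside the class's margin of 0.9 kcal/mol; on this step the class's rule is the closer of the two. B3LYP-D3(BJ)/def2-SVP puts this step's electronic reaction energy too high: on the same geometries ωB97M-V/def2-TZVP gives +7.2 kcal/mol.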